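`C[O:7][C@H:1](C)[C:3](C)(O)[OH:8]`

The ring of four reacting atoms at the saddle point, C1, O7, C3 and O8, belongs to the reaction `C[O:7][C@H:1](C)[C:3](C)(O)[OH:8]>>C[O:7][C@:3](C)(O)[C@H:1](C)[OH:8]`. Sorted by what happens to the bonds, this step stands with steps that start from one molecule, from two public data sets, recomputed at one level, in which likewise two carbon-oxygen bonds form and two carbon-oxygen bonds break. In the steps of one class the same bonds change and the same ones share an atom; the members have at most 9 non-hydrogen atoms. The reactant, `C[O:7][C@H:1](C)[C:3](C)(O)[OH:8]`, is an open chain of five carbon atoms and three oxygen atoms, and it carries no formal charge. C1 bears a hydrogen atom, a methyl group and the methoxy group, whose oxygen is O7. Its neighbour C3 bears a methyl group and two hydroxyl groups, and the oxygen of one of these is O8. With two hydroxyl groups on one carbon, the reactant is a geminal diol. Four bonds change in this single step, all of them at the two neighbouring carbons. C1-O7 breaks and C3-O7 forms. C3-O8 breaks and C1-O8 forms. The product, `C[O:7][C@:3](C)(O)[C@H:1](C)[OH:8]`, is a hemiketal: C3 now bears the methoxy group through the new bond to O7, along with the remaining hydroxyl group and its methyl group. C1 now bears the hydroxyl group of O8 through the other new bond, along with its hydrogen atom and methyl group, which makes it a secondary alcohol carbon. As drawn, the reactant has a defined configuration at C1 alone, and the product has one at both C1 and C3. In this class one molecule passes through the saddle point; level, geometries and harmonic frequencies: B3LYP-D3(BJ)/def2-SVP; an ideal gas, 298.15 K, 1 atm; barriers count from the minimum at the reactant end of the path. Three terms lead from the electronic barrier to the free energy of activation: zero-point energy, thermal enthalpy, and minus the temperature times the entropy, each as a change. For this step the calculation gives 81.5 kcal/mol in electronic energy and 77.1 kcal/mol in free energy: its correction is -4.4 kcal/mol. The entropy term alone comes to -1.3 kcal/mol: a single molecule keeps its translation and nearly all its rotation on the way to the saddle point. 127 of this class's steps give a median correction of -3.5 kcal/mol; their middle four fifths span -4.9 kcal/mol to -2.6 kcal/mol; the step told here lies inside that range. For a further step of the class: its electronic barrier less 3.5 kcal/mol, margin 1.4 kcal/mol: enough in at least four of five counted steps. Checked on this step itself: 78.0 kcal/mol from the rule, 77.1 kcal/mol from the calculation, a distance of 0.9 kcal/mol, inside the margin.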